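`Cl[C:3]1=[CH:8]C[CH:5]=[CH:1]1.c1coc([CH:4]=[O:9])n1`

Start with the ring of six atoms in which the bonds change: C5, C1, C3, C8, O9 and C4, in the step `Cl[C:3]1=[CH:8]C[CH:5]=[CH:1]1.c1coc([CH:4]=[O:9])n1>>Cl[C:3]1=[CH:1][C@@H:5]2C[C@H:8]1[O:9][C@H:4]2c1ncco1`. Read it across the arrow with me. C3-C8 and C5-C1 are the double bonds of the five-membered ring, and C4-O9 is the double bond of the aldehyde. Two new bonds form, C5-C4 and C8-O9. C1-C3 rises to a double bond, while C3-C8, C5-C1 and C4-O9 each drop to a single bond. The step drawn here, read from left to right, is a hetero-Diels-Alder reaction of a diene with a heterodienophile. The transition state on this path is exo.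

So how high is the barrier, and is there one answer to that? You need a convention first: unless something else is named, barriers are counted from the separated molecules and given in electronic energy, in the gas phase, at ωB97M-V/def2-TZVP//B3LYP-D3(BJ)/def2-SVP. On that footing, the calculation gives a barrier of 19.7 kcal/mol at ωB97M-V/def2-TZVP//B3LYP-D3(BJ)/def2-SVP in the gas phase, in electronic energy, above the separated molecules.

What about zero-point energy? Next comes a barrier of 21.6 kcal/mol at ωB97M-V/def2-TZVP//B3LYP-D3(BJ)/def2-SVP in the gas phase, in electronic energy with zero-point energy, above the separated molecules. The enthalpy of activation is the heat content of the transition state minus that of the reactants, with vibrations and thermal motion counted in. For this step, you now have a barrier of 20.9 kcal/mol at ωB97M-V/def2-TZVP//B3LYP-D3(BJ)/def2-SVP in the gas phase, in enthalpy, above the separated molecules.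

And free energy? Here you meet a barrier of 34.8 kcal/mol at ωB97M-V/def2-TZVP//B3LYP-D3(BJ)/def2-SVP in the gas phase, in free energy (harmonic, 1 atm), above the separated molecules. Change the treatment of the low modes, and the result is a barrier of 35.5 kcal/mol at ωB97M-V/def2-TZVP//B3LYP-D3(BJ)/def2-SVP in the gas phase, in free energy (low modes after Grimme, 1 atm), above the separated molecules. Now change the standard state. The harmonic treatment then yields a barrier of 32.9 kcal/mol at ωB97M-V/def2-TZVP//B3LYP-D3(BJ)/def2-SVP in the gas phase, in free energy (harmonic, 1 M), above the separated molecules. The treatment of the low modes yields a barrier of 33.6 kcal/mol at ωB97M-V/def2-TZVP//B3LYP-D3(BJ)/def2-SVP in the gas phase, in free energy (low modes after Grimme, 1 M), above the separated molecules.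

Everything so far starts from the separated molecules. What happens if you start from the complex of the two partners? The same saddle point then stands at a barrier of 24.7 kcal/mol at ωB97M-V/def2-TZVP//B3LYP-D3(BJ)/def2-SVP in the gas phase, in electronic energy, above the complex of the two partners. Its free-energy counterpart is a barrier of 28.7 kcal/mol at ωB97M-V/def2-TZVP//B3LYP-D3(BJ)/def2-SVP in the gas phase, in free energy (harmonic, 1 atm), above the complex of the two partners.

How far apart do the two zeros lie? Counted from the complex of the two partners the barrier in electronic energy at B3LYP-D3(BJ)/def2-SVP in the gas phase is 7.4 kcal/mol higher than counted from the separated molecules. One caution: in a basis of this size each partner borrows the other's basis functions once the two are close, which lowers the complex and the transition state by a few kcal/mol against the separated molecules (basis-set superposition).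

Where does the step lead? The step has a reaction energy of -2.3 kcal/mol at B3LYP-D3(BJ)/def2-SVP in the gas phase, in electronic energy, between the minima at the two ends of the path. The calculation also finds a reaction energy of -8.1 kcal/mol at ωB97M-V/def2-TZVP//B3LYP-D3(BJ)/def2-SVP in the gas phase, in electronic energy, between the minima at the two ends of the path.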